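When I get a computed step, I start where I start with any substrate: with what hangs on the atoms that change. Here are both ends on one line: `C[C:2]#[N+:1][CH-:4]/[C:10](C)=[C:3](/c1ncco1)[CH3:8]>>C/[CH:2]=[N:1]/[CH:4]=[C:10](/C)[C:3](c1ncco1)=[CH2:8]`.

C2, the nitrile carbon, carries a methyl group and is bonded to N1, which bears the formal positive charge. N1 is bonded to C4, a carbon with one hydrogen and the formal negative charge. C4 is bonded to C10, which carries a methyl group of its own and is double-bonded to C3. C3 holds two groups: the methyl carbon C8, with H8 on it, and an oxazole ring. That ring has five members, one of them oxygen and one nitrogen, and its atoms keep their connections from left to right.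

The step drawn here, read from left to right, is a [1,6] shift of hydrogen from a methyl group, cis to the dipole on the far carbon of the vinyl group, to the nitrile carbon of a C-vinyl nitrile ylide, giving a 2-azatriene.

Reading the two drawings, H8-C8 breaks and H8-C2 forms. C8 ends up as a methylene end, as C8-C3 rises to a double bond. C3-C10 drops to a single bond, C10-C4 rises to a double bond, and N1-C2 drops from a triple to a double bond.

How high is the climb for H8 on its way from C8 to C2? How much does that height depend on the method behind the energy? And where does the energy stand once the step is over?

Before I plan around any figure, I want its terms straight: energies are given in electronic energy at ωB97M-V/def2-TZVP//B3LYP-D3(BJ)/def2-SVP in the gas phase and a barrier is counted from the minimum at the reactant end of the path, unless something else is named. For this hydrogen shift, the calculation gives a barrier of 12.2 kcal/mol in electronic energy above the minimum at the reactant end of the path at ωB97M-V/def2-TZVP//B3LYP-D3(BJ)/def2-SVP in the gas phase.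

One saddle point can carry several correct figures. Level after level on the same structures (the saddle point and the minima on both sides, from B3LYP-D3(BJ)/def2-SVP), the barrier in electronic energy above the minimum at the reactant end of the path in the gas phase reads 9.9 kcal/mol at B3LYP-D3(BJ)/def2-SVP, 9.9 kcal/mol at B3LYP-D3(BJ)/6-31G(d), 12.7 kcal/mol at M06-2X/6-311+G(d,p), 8.8 kcal/mol at PBE0-D3(BJ)/def2-TZVP and 12.2 kcal/mol at ωB97M-V/def2-TZVP.

Each of these can be set against the level that made the geometries. On the first comparison, going from B3LYP-D3(BJ)/def2-SVP to B3LYP-D3(BJ)/6-31G(d)//B3LYP-D3(BJ)/def2-SVP, in electronic energy in the gas phase, moves the barrier, counted from the minimum at the reactant end of the path, by 0.0 kcal/mol: the two values count as about the same. On the second, going from B3LYP-D3(BJ)/def2-SVP to M06-2X/6-311+G(d,p)//B3LYP-D3(BJ)/def2-SVP, in electronic energy in the gas phase, raises the barrier, counted from the minimum at the reactant end of the path, by 2.8 kcal/mol. On the third, going from B3LYP-D3(BJ)/def2-SVP to PBE0-D3(BJ)/def2-TZVP//B3LYP-D3(BJ)/def2-SVP, in electronic energy in the gas phase, lowers the barrier, counted from the minimum at the reactant end of the path, by 1.1 kcal/mol.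

That leaves the end of the step, the product on the right of the drawing. The step has a reaction energy that comes to -16.3 kcal/mol in electronic energy between the minima at the two ends of the path at B3LYP-D3(BJ)/def2-SVP in the gas phase. It also has a reaction energy that comes to -24.3 kcal/mol in electronic energy between the minima at the two ends of the path at ωB97M-V/def2-TZVP//B3LYP-D3(BJ)/def2-SVP in the gas phase.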